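The bonds to make in `c1ccc(-[c:4]2o[cH:2][cH:1][cH:6]2)cc1.FC[CH:9]=[O:5]>>FC[C@@H:9]1[C@H:2]2O[C@:4](c3ccccc3)([CH:6]=[CH:1]2)[O:5]1` are C2-C9 and C4-O5. No bond has to break outright: C9-O5 drops to a single bond, C2-C1 and C6-C4 each drop to a single bond, and C1-C6 rises to a double bond. The step drawn here, read from left to right, is a hetero-Diels-Alder reaction of a diene with a heterodienophile. Partner A is `c1ccc(-[c:4]2[cH:6][cH:1][cH:2]o2)cc1`, which bears C1, C2, C4 and C6, and partner B is `[O:5]=[CH:9]CF`, which bears O5 and C9.

Look at what sits on the reacting atoms. C4 carries the phenyl ring and C2 carries a hydrogen, and the ring oxygen links these two carbons. C9 carries a hydrogen and the fluoromethyl group. The two ends of partner A are therefore different, and so are the two ends of partner B. Do the new bonds grow in step, or does one run ahead? Which partner gives up electrons, and what does it cost to bend each one into shape?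

The transition state is endo, with the reacting atoms in a ring of six atoms. Its optimised structure has 1.77 Å for C2-C9 and 2.05 Å for C4-O5 at the transition state. Against that stand a C2-C9 distance of 1.57 Å at the product end of the path and a C4-O5 distance of 1.46 Å. For how far each bond has come, the bond orders are of Wiberg's kind, in the IAO basis and the charges are IAO charges, at B3LYP-D3(BJ)/def2-SVP. C2-C9 has covered 71% of the way to its product bond order at the transition state, and C4-O5 has covered 38% of the way to its product bond order. Along the path C2-C9 changes before C4-O5, and along the path the bonds change in one stage. The step has a synchronicity of 0.69 at the transition state. As for where this point lies between the two ends, the saddle point is central.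

Now the electrons. Partner A has given up 0.35 e of charge at the transition state, and partner B has taken up 0.35 e of charge at the transition state. At the aldehyde oxygen the comparison is -0.37 e on O5 at the reactant end of the path against -0.52 e on O5 at the transition state.

Next comes the price of getting both molecules into position. To put energies on this, the level is ωB97M-V/def2-TZVP//B3LYP-D3(BJ)/def2-SVP in the gas phase, the energies are given in electronic energy and a barrier is counted from the separated molecules, unless something else is named. The electronic distortion energy of partner B at B3LYP-D3(BJ)/def2-SVP in the gas phase, 23.7 kcal/mol, is smaller than that of partner A, 31.4 kcal/mol. Set against that cost stands an electronic interaction energy of -36.5 kcal/mol between the two distorted partners at the transition state at B3LYP-D3(BJ)/def2-SVP in the gas phase.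

How high is the step, then? The calculation gives a barrier that comes to 19.6 kcal/mol in electronic energy above the separated molecules at ωB97M-V/def2-TZVP//B3LYP-D3(BJ)/def2-SVP in the gas phase. And where does it end? The step closes with a 0.7 kcal/mol reaction energy in electronic energy between the separate, relaxed molecules of the two sides at ωB97M-V/def2-TZVP//B3LYP-D3(BJ)/def2-SVP in the gas phase.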